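The alkene `CC(=O)[C:5](C)=[CH2:8]` carries a methyl group and an acetyl group on C5, and C8 is a methylene end. The nitrile ylide `[CH:7]#[N+:2][CH2-:3]` has one hydrogen on C7 and two on C3, with N2 between them bearing a formal positive charge and C3 a formal negative one. The product side is `CC(=O)[C@:5]1(C)[CH2:3][N:2]=[CH:7][CH2:8]1`. As drawn, from left to right, this step is a 1,3-dipolar cycloaddition of a nitrile ylide to an alkene. In the product, C7-C8 and C3-C5 are new bonds. The product is a single molecule with a five-membered ring holding one nitrogen. C8-C5 drops to a single bond. The carbon-nitrogen triple bond of the ylide appears as a double bond in the ring, with C7 still carrying its one hydrogen. No pair of atoms bonded on the left comes apart, and the formal charges on N2 and C3 are gone. C5 now carries four carbons: C3, C8, the methyl carbon and the acetyl carbonyl carbon. By reaction energy is meant the difference between the separate, relaxed molecules of the two sides; only the level of the energy changes: the geometries are those of B3LYP-D3(BJ)/def2-SVP; all energies are electronic energies in the gas phase. The reaction energy of this step is -70.1 kcal/mol at M06-2X/def2-TZVP, -73.8 kcal/mol at ωB97M-V/def2-TZVP: the reaction energy shifts by -3.7 kcal/mol. Within the class, over 262 counted steps, shifts run from -4.3 kcal/mol to -3.4 kcal/mol in eight cases of ten, with a median of -3.8 kcal/mol; this step is among those counted and lies inside that span. Given a further step of the class, the class's rule gives its reaction energy at ωB97M-V/def2-TZVP as the one at M06-2X/def2-TZVP less 3.8 kcal/mol, with a margin of 0.5 kcal/mol (how far the span above reaches from its median); such a margin covers the move from one level to the other and says nothing of the error left at the second. Worked on this step, -70.1 kcal/mol less 3.8 kcal/mol makes -73.9 kcal/mol, against -73.8 kcal/mol at ωB97M-V/def2-TZVP, a gap of 0.1 kcal/mol, inside the margin.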